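The question is how high the barrier of the step `C[S:7]Cc1ccco1.COC[CH2:1][Br:6]>>COC[CH2:1][S@+:7](C)Cc1ccco1.[Br-:6]` is, and which number that height refers to.

S7 carries a methyl group and a methylene group attached to a furan ring. C1 is a methylene carbon bearing Br6, and its neighbouring methylene carbon bears a methoxy group. The S7-C1 bond forms and the C1-Br6 bond breaks. The drawn product has three carbon groups on a positively charged S7, and Br6 stands as bromide.

The step drawn here, read from left to right, is a bimolecular alkylation of a sulfide by an alkyl halide to a sulfonium salt.

The forecaster reasoned that sulfur is a soft, polarizable partner for a carbon-bromine electrophile. It reasoned that the primary carbon C1 is open to backside approach and that bromide is a good leaving group. It expected the charge separation at the transition state to be stabilised only partly by the continuum. The forecaster expected a barrier typical of a sulfide and a primary alkyl bromide in a polar medium. For the reaction energy, the forecaster thought the new carbon-sulfur bond somewhat weaker than the carbon-bromine bond lost. It reasoned that solvation of the separated ions would compensate for this. The forecaster concluded that the step should lie downhill.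

Now the energies: barriers are counted from the separated molecules; unless something else is named they are given in electronic energy, in a conductor-like polarizable continuum model of acetonitrile, at ωB97M-V/def2-TZVP//B3LYP-D3(BJ)/ma-def2-SVP (with p functions on hydrogen); the geometries were optimised in that medium too. The calculation finds a 19.1 kcal/mol barrier in electronic energy above the separated molecules at ωB97M-V/def2-TZVP//B3LYP-D3(BJ)/ma-def2-SVP (with p functions on hydrogen) in a conductor-like polarizable continuum model of acetonitrile. On the height of the barrier, the blind forecast of 21.0 kcal/mol for the barrier in electronic energy above the separated molecules at ωB97M-V/def2-TZVP//B3LYP-D3(BJ)/ma-def2-SVP (with p functions on hydrogen) in a conductor-like polarizable continuum model of acetonitrile was 1.9 kcal/mol too high, which counts as a hit.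

Zero-point energy enters first, giving a 19.2 kcal/mol barrier in electronic energy with zero-point energy above the separated molecules at ωB97M-V/def2-TZVP//B3LYP-D3(BJ)/ma-def2-SVP (with p functions on hydrogen) in a conductor-like polarizable continuum model of acetonitrile. Enthalpy comes next, with a 19.5 kcal/mol barrier in enthalpy above the separated molecules at ωB97M-V/def2-TZVP//B3LYP-D3(BJ)/ma-def2-SVP (with p functions on hydrogen) in a conductor-like polarizable continuum model of acetonitrile. Free energy then brings a 30.8 kcal/mol barrier in free energy (harmonic, 1 atm) above the separated molecules at ωB97M-V/def2-TZVP//B3LYP-D3(BJ)/ma-def2-SVP (with p functions on hydrogen) in a conductor-like polarizable continuum model of acetonitrile. Going from electronic energy to free energy (harmonic, 1 atm) at B3LYP-D3(BJ)/ma-def2-SVP (with p functions on hydrogen) in a conductor-like polarizable continuum model of acetonitrile raises the barrier, counted from the separated molecules, by 11.7 kcal/mol.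

The treatment of low modes after Grimme gives each vibration an entropy between that of a harmonic oscillator and that of a free rotor, closer to the rotor the softer the vibration, while zero-point energy and enthalpy stay harmonic. That treatment yields a 32.3 kcal/mol barrier in free energy (low modes after Grimme, 1 atm) above the separated molecules at ωB97M-V/def2-TZVP//B3LYP-D3(BJ)/ma-def2-SVP (with p functions on hydrogen) in a conductor-like polarizable continuum model of acetonitrile. A change of standard state leads to a 28.9 kcal/mol barrier in free energy (harmonic, 1 M) above the separated molecules at ωB97M-V/def2-TZVP//B3LYP-D3(BJ)/ma-def2-SVP (with p functions on hydrogen) in a conductor-like polarizable continuum model of acetonitrile. The last of the free energies is a 30.4 kcal/mol barrier in free energy (low modes after Grimme, 1 M) above the separated molecules at ωB97M-V/def2-TZVP//B3LYP-D3(BJ)/ma-def2-SVP (with p functions on hydrogen) in a conductor-like polarizable continuum model of acetonitrile.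

Turning to the level of theory, the barrier in electronic energy above the separated molecules in a conductor-like polarizable continuum model of acetonitrile, always with the saddle point and the minima on both sides as optimised at B3LYP-D3(BJ)/ma-def2-SVP (with p functions on hydrogen), comes to 12.4 kcal/mol at B3LYP-D3(BJ)/ma-def2-SVP (with p functions on hydrogen), 12.8 kcal/mol at B3LYP-D3(BJ)/def2-TZVP, 19.7 kcal/mol at M06-2X/def2-TZVP and 19.1 kcal/mol at ωB97M-V/def2-TZVP.

The medium comes last. Going from the gas phase to a conductor-like polarizable continuum model of dichloromethane at B3LYP-D3(BJ)/ma-def2-SVP (with p functions on hydrogen), both on the geometries optimised in a conductor-like polarizable continuum model of acetonitrile, in electronic energy, lowers the barrier, counted from the separated molecules, by 4.5 kcal/mol. Going from the gas phase to a conductor-like polarizable continuum model of acetonitrile at B3LYP-D3(BJ)/ma-def2-SVP (with p functions on hydrogen), both on the geometries optimised in a conductor-like polarizable continuum model of acetonitrile, in electronic energy, lowers the barrier, counted from the separated molecules, by 5.2 kcal/mol. Going from the gas phase to a conductor-like polarizable continuum model of water at B3LYP-D3(BJ)/ma-def2-SVP (with p functions on hydrogen), both on the geometries optimised in a conductor-like polarizable continuum model of acetonitrile, in electronic energy, lowers the barrier, counted from the separated molecules, by 5.3 kcal/mol.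

The path ends in a -8.5 kcal/mol reaction energy in electronic energy between the minima at the two ends of the path at B3LYP-D3(BJ)/ma-def2-SVP (with p functions on hydrogen) in a conductor-like polarizable continuum model of acetonitrile. The calculation reaches a -8.0 kcal/mol reaction energy in electronic energy between the minima at the two ends of the path at ωB97M-V/def2-TZVP//B3LYP-D3(BJ)/ma-def2-SVP (with p functions on hydrogen) in a conductor-like polarizable continuum model of acetonitrile. The step carries a -6.5 kcal/mol reaction energy in electronic energy between the separate, relaxed molecules of the two sides at ωB97M-V/def2-TZVP//B3LYP-D3(BJ)/ma-def2-SVP (with p functions on hydrogen) in a conductor-like polarizable continuum model of acetonitrile. The blind forecast of -4.0 kcal/mol for the reaction energy in electronic energy between the separate, relaxed molecules of the two sides at ωB97M-V/def2-TZVP//B3LYP-D3(BJ)/ma-def2-SVP (with p functions on hydrogen) in a conductor-like polarizable continuum model of acetonitrile was 2.5 kcal/mol too high.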